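Let us start with what stands on the reacting atoms. The first molecule, `C[N:8]=[CH2:4]`, has a double bond between N8 and the methylene carbon C4, and N8 bears a methyl group. The second, `C[C:9](=[CH:3]O)[CH3:1]`, has a double bond between C9 and C3; C3 bears the hydroxyl group, and C9 bears two methyl groups. One of these is C1, and it holds H1. The product is `C[NH:8][CH2:4][CH:3](O)[C:9](C)=[CH2:1]`.

We read the changes off the drawings. C4-C3 forms and N8-H1 forms, while C1-H1 breaks. C9-C3 drops to a single bond, C1-C9 rises to a double bond, and C4-N8 drops to a single bond. At the saddle point the reacting atoms form a ring of six atoms: C1, H1, N8, C4, C3 and C9.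

Now we need energies, and for these a convention: barriers are counted from the separated molecules; unless something else is named they are given in electronic energy, in the gas phase, at B3LYP-D3(BJ)/def2-SVP. The saddle point and the minima on both sides were optimised at B3LYP-D3(BJ)/def2-SVP, and every other level is a single point on those geometries. How high is the barrier at the geometry's own level? Our colleagues' calculation gives a barrier of 24.2 kcal/mol in electronic energy above the separated molecules at B3LYP-D3(BJ)/def2-SVP in the gas phase.

What does the dispersion term contribute to this number? Leaving the term out, we get a barrier of 31.3 kcal/mol in electronic energy above the separated molecules at B3LYP/def2-SVP//B3LYP-D3(BJ)/def2-SVP in the gas phase. Here at B3LYP-D3(BJ)/def2-SVP, in electronic energy, the D3(BJ) dispersion term lowers the barrier, counted from the separated molecules, by 7.1 kcal/mol.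

What do the two remaining levels give for this saddle point? We find a barrier of 30.6 kcal/mol in electronic energy above the separated molecules at M06-2X/def2-TZVP//B3LYP-D3(BJ)/def2-SVP in the gas phase. As a shift, set against B3LYP-D3(BJ)/def2-SVP, M06-2X/def2-TZVP//B3LYP-D3(BJ)/def2-SVP raises the barrier, counted from the separated molecules, by 6.3 kcal/mol, both in electronic energy in the gas phase.

Then comes a barrier of 32.1 kcal/mol in electronic energy above the separated molecules at ωB97M-V/def2-TZVP//B3LYP-D3(BJ)/def2-SVP in the gas phase. For this level, set against B3LYP-D3(BJ)/def2-SVP, ωB97M-V/def2-TZVP//B3LYP-D3(BJ)/def2-SVP raises the barrier, counted from the separated molecules, by 7.9 kcal/mol, both in electronic energy in the gas phase.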